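`FC(F)(F)[CH2:4]/[CH:2]=[CH:5]\[CH:8]=[CH:6]/[CH:1]=[CH2:9]>>FC(F)(F)/[CH:4]=[CH:2]/[CH:5]=[CH:8]\[CH:6]=[CH:1]/[CH3:9]`

`C1CC([CH2:4]/[CH:2]=[CH:5]\[CH:8]=[CH:6]/[CH:1]=[CH2:9])C1>>C1CC(/[CH:4]=[CH:2]/[CH:5]=[CH:8]\[CH:6]=[CH:1]/[CH3:9])C1`

The two reactions shown share their class: either one, taken from left to right as drawn, is a [1,7]-sigmatropic hydrogen shift.

The trifluoromethyl member and the cyclobutyl member share one chain of seven carbon atoms, running C4, C2, C5, C8, C6, C1, C9, and the same bonds change in both. On the left-hand side of each reaction stands a single molecule whose chain holds three double bonds, C2-C5, C8-C6 and C1-C9; C9 is a methylene end, and C4, at the opposite end of the chain, is a saturated carbon that carries H4. On the right-hand side stands a single molecule again, an isomer of the first, in which C9 is a methyl end that carries the former H4. H4-C9 is the new bond, and H4-C4 is lost. C4-C2, C5-C8 and C6-C1 each rise to a double bond, while C2-C5, C8-C6 and C1-C9 each drop to a single bond. The one group that is changed is the group on C4: three fluorine atoms on one carbon in the trifluoromethyl member, a four-membered carbon ring joined through one of its atoms in the cyclobutyl member. On both sides of each reaction this group sits directly on C4, an atom whose bonds change.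

The reaction energies compared come from the single level B3LYP-D3(BJ)/def2-SVP, for the gas phase; lower means further towards the negative; at 1.0 kcal/mol or less apart, two reaction energies are too close to call; one definition serves both members: right-hand side less left-hand side, taken between the reactant and the product, each at its lowest located minimum; neither kind of energy has structures of its own: structures and harmonic frequencies are those of B3LYP-D3(BJ)/def2-SVP; in the free energies the temperature is 298.15 K and each molecule is an ideal gas at 1 atm. In electronic energy, -1.2 kcal/mol is computed as the reaction energy of the trifluoromethyl member, -3.4 kcal/mol as that of the cyclobutyl member: the cyclobutyl member is lower in reaction energy by 2.2 kcal/mol. In free energy the reaction energy of the trifluoromethyl member is -1.4 kcal/mol and that of the cyclobutyl member -4.0 kcal/mol; the difference comes to 2.6 kcal/mol, and the lower value belongs to the cyclobutyl member. Subtracting the trifluoromethyl member's reaction energy from the cyclobutyl member's gives the energy of a formal exchange: the cyclobutyl member's reaction forwards, the trifluoromethyl member's backwards. As the kind of energy changes, the trifluoromethyl member's reaction energy shifts by -0.2 kcal/mol, the cyclobutyl member's by -0.6 kcal/mol; the difference reads -2.2 kcal/mol in electronic energy and -2.6 kcal/mol in free energy and so changes by 0.4 kcal/mol. The count for this class covers 140 pairs built from 63 reactions: this change of the kind of energy shifts a reaction energy by 0.3 kcal/mol and the difference within a pair by 0.5 kcal/mol, median sizes; in eight pairs out of ten the difference changes by at most 0.8 kcal/mol; of 90 pairs with a lower member in electronic energy, that member is still the lower in free energy in 80, the other one in none, and the call is too close in 10; this pair was itself counted. Given a further pair from this class, no correction is applied: the difference in electronic energy is taken over in free energy, and eight times out of ten that misses by 0.8 kcal/mol or less; in 80 of the 90 ranked pairs the lower member stays the same; in this class one reaction energy alone shifts no more than a difference changes: 0.3 kcal/mol against 0.5 kcal/mol in the median; the 0.8 kcal/mol reflects how the differences scatter, not how accurate the harmonic treatment is. For this pair the rule is off by 0.4 kcal/mol, a miss within the 0.8 kcal/mol that covers eight pairs in ten; in electronic energy as in free energy, the lower reaction energy belongs to the cyclobutyl member.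

How often such an estimate holds was counted on some computed cases of the class; for further cases it may hold less often.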